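Start with what is drawn, and let your eye run along the chain of `C[C:1](C)=[N:8]/[C:6](N)=[CH:2]/C`. C1 carries two methyl groups and is double-bonded to N8. N8 is singly bonded to C6, which bears an amino group. C6 is double-bonded to C2, and C2 carries one methyl group and one hydrogen. You have four atoms in a row, with two double bonds and a nitrogen in the second position.

Now look at the product, `C[C:1]1(C)[N:8]=[C:6](N)[CH:2]1C`. What has happened? The two ends of the chain are joined, so a ring of four atoms has closed. C1-C2 forms. C1-N8 drops to a single bond, C6-N8 rises to a double bond, and C6-C2 drops to a single bond. The amino group stays on C6, now next to the double bond inside the ring.

What would you expect from these drawings alone? A forecaster who saw only the structures reasoned that one new bond forms while the other changes only shift pi electrons among the same four atoms. It therefore expected a single passage over one transition state, with no intermediate on the way. The forecaster thought that the amino group and N8 give the open chain a strong delocalization, and, mistakenly, that closing the ring should take this away; in fact the product is an amidine, with the amino lone pair still delocalized, now into the C6-N8 double bond. The forecaster judged that the small ring should cost energy as well. On that reasoning the saddle point should look like the product. The forecaster argued that the reverse opening would itself be slow, and that the closure should have to pay the cost of the product on top of it.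

Before you walk the path, two conventions. On energies, barriers are counted from the minimum at the reactant end of the path; unless something else is named they are given in electronic energy, in the gas phase, at B3LYP-D3(BJ)/def2-SVP. On the bonds, the bond orders are of Wiberg's kind, in the IAO basis.

Where does the top of the path lie, and how close are the two end carbons there? Keep your eye on the gap between C1 and C2: the calculation finds that at 50% of the stretch of the path in which the bonds change the electronic energy at B3LYP-D3(BJ)/def2-SVP in the gas phase is 33.4 kcal/mol above the minimum at the reactant end of the path, with C1-C2 at 2.21 Å (bond order 0.48). For the climb the calculation gives a barrier of 33.4 kcal/mol in electronic energy above the minimum at the reactant end of the path at B3LYP-D3(BJ)/def2-SVP in the gas phase. With the second functional on the same geometries the calculation gives a barrier of 33.8 kcal/mol in electronic energy above the minimum at the reactant end of the path at ωB97M-V/def2-TZVP//B3LYP-D3(BJ)/def2-SVP in the gas phase.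

How did the estimate of the height do? On that count, the blind forecast of 46.0 kcal/mol for the barrier in electronic energy above the minimum at the reactant end of the path at B3LYP-D3(BJ)/def2-SVP in the gas phase came out 12.6 kcal/mol too high. As for the place of the saddle point, the blind forecast that the transition state would be late does not hold: judged by how far the bond changes have come, the transition state is central.

Go on past the top, toward the ring. What should you watch now? The same pair of carbons, and the energy that goes with them. Near the product end the calculation finds that at 98% of the stretch of the path in which the bonds change the electronic energy at B3LYP-D3(BJ)/def2-SVP in the gas phase is 14.6 kcal/mol above the minimum at the reactant end of the path, with C1-C2 at 1.72 Å (bond order 0.89).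

One question remains: does the path show anything between the two ends other than this one summit? On the shape of the profile, the blind forecast that the path would run in one stage holds: the path has a single stage.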